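I start with the drawing. The reactant is `C[C:5](=O)[C:2](C)(N)[C:7](N)=[O:4]`. C2 is a quaternary carbon. It carries a methyl group, an amino group, the acetyl carbon C5 and the amide carbon C7. C7 bears its own amino group and is double-bonded to O4. C5 has a methyl group and a carbonyl oxygen of its own.

Now the product, `C[C:5](=O)[O:4]/[C:7](N)=[C:2](\C)N`. The acetyl group has moved. C2-C5 breaks. C5-O4 forms. C2-C7 rises to a double bond. C7-O4 drops to a single bond. The atoms C2, C7, O4 and C5 make a ring of four atoms at the transition state. So this is an acetyl group passing from carbon to oxygen across one intervening atom.

What would one expect with only the structures in hand? The forecaster reasoned that a four-membered ring would force an awkward angle on the new bond to oxygen, and it reasoned that a whole carbon-carbon bond would have to be given up. It thought that the amino group on C2 would stabilise whatever character develops there, and it thought that the amino group on C7 would make O4 a better nucleophile. With these two effects set against each other, the forecaster expected a large but softened barrier. The forecaster judged the carbon-carbon bond to be the weaker partner, so it expected C2-C5 to lengthen before C5-O4 closes. It expected a central transition state. The forecaster expected the product to gain conjugation quickly, so it expected a single smooth stage.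

I need conventions before I walk the path. On energies: barriers are counted from the minimum at the reactant end of the path; unless something else is named they are given in electronic energy, in the gas phase, at B3LYP-D3(BJ)/def2-SVP. On bonds: bond orders are Wiberg bond orders in the IAO basis.

I go to the middle of the stretch and look at the acetyl carbon between its two partners. 50% into the stretch of the path in which the bonds change, the electronic energy at B3LYP-D3(BJ)/def2-SVP in the gas phase stands at 57.0 kcal/mol above the minimum at the reactant end of the path; C5-O4 is 1.69 Å long (bond order 0.52), C2-C5 is 2.13 Å long (0.37).

Where is the top? The transition state comes at 53% of the stretch of the path in which the bonds change. On its position: the blind forecast that the transition state would be central does not hold: judged by how far the bond changes have come, the transition state is late.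

How high is it? The calculation gives a barrier of 57.3 kcal/mol in electronic energy above the minimum at the reactant end of the path at B3LYP-D3(BJ)/def2-SVP in the gas phase. With the second method on the same geometry the calculation gives a barrier of 58.6 kcal/mol in electronic energy above the minimum at the reactant end of the path at ωB97M-V/def2-TZVP//B3LYP-D3(BJ)/def2-SVP in the gas phase. On the height: the blind forecast of 40.0 kcal/mol for the barrier in electronic energy above the minimum at the reactant end of the path at B3LYP-D3(BJ)/def2-SVP in the gas phase came out 17.3 kcal/mol too low.

Which of the two bonds moves when? C2-C5 is half changed at 44% of the stretch of the path in which the bonds change, and C5-O4 is half changed at 51% of that stretch. On the sequence: the blind forecast that C2-C5 would change before C5-O4 along the path has the numbers leaning in its favour: they put C2-C5 ahead, though not by enough on every measure for a firm call.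

Next I look at the product end, where the acetyl group should be asked about once more: how close to O4, how distant from C2? 97% into the stretch of the path in which the bonds change, the electronic energy at B3LYP-D3(BJ)/def2-SVP in the gas phase stands at 41.6 kcal/mol above the minimum at the reactant end of the path; C5-O4 is 1.40 Å long (bond order 0.95), C2-C5 is 2.66 Å long (0.02).

One question is left, the shape of the path between the two ends. On that: the blind forecast that the path would run in one stage holds: the path runs in one stage.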